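Across `[CH:7]#[N+:1][O-:5].N#CCOC(=O)[CH:2]=[CH2:8]>>N#CCOC(=O)[C@@H:2]1[O:5][N:1]=[CH:7][CH2:8]1`, two bonds have to be made, C7-C8 and O5-C2. As drawn, from left to right, this step is a 1,3-dipolar cycloaddition of a nitrile oxide to an alkene.

What are the two molecules on the left? The nitrile oxide is a chain of three heavy atoms: C7 carries one hydrogen and a triple bond to N1, N1 bears the formal plus charge, and O5, bound to N1, bears the formal minus charge. The alkene is the cyanomethyl ester of acrylic acid. C8 is its methylene end, joined by the double bond to C2, and C2 carries one hydrogen and the ester group. The single-bonded oxygen of that ester leads through a methylene group to the cyano group.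

Which bonds are gone? None is severed outright. C8-C2 drops to a single bond, and C7-N1 is drawn triple on the left and double on the right.

What stands on the right? One molecule with a ring of five atoms, running O5, N1, C7, C8, C2 and back to O5. It bears no formal charges. C7 keeps its hydrogen and C8 is the ring methylene group. C2, bound to O5 and C8, holds the ester group and is a stereocentre, drawn as one configuration.

The comparison is of electronic energies in the gas phase; the geometries come from B3LYP-D3(BJ)/def2-SVP and stay the same at both levels; by reaction energy is meant the difference between the separate, relaxed molecules of the two sides. For this step the calculation gives a reaction energy of -35.0 kcal/mol at B3LYP/def2-SVP and of -39.3 kcal/mol at B3LYP-D3(BJ)/def2-SVP: the reaction energy shifts by -4.3 kcal/mol. Among the 1,539 steps counted for this class, the median shift is -7.3 kcal/mol and eight of ten fall between -8.8 kcal/mol and -5.9 kcal/mol; among those counted, this step lies over that span. For a further step in this class, the class's rule gives that step's reaction energy at B3LYP-D3(BJ)/def2-SVP as the one at B3LYP/def2-SVP less 7.3 kcal/mol, give or take 1.5 kcal/mol, as far as that span reaches from the median; it is the shift's spread that the margin measures: how near either level comes to the true value is another matter. On this step: -35.0 kcal/mol less 7.3 kcal/mol gives -42.3 kcal/mol, against -39.3 kcal/mol at B3LYP-D3(BJ)/def2-SVP, 3.0 kcal/mol away, outside the margin.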